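The trifluoromethoxy member: `CC(=O)[N-:9]/[N+:4](C)=[N:3]/C.C/[CH:5]=[CH:8]/OC(F)(F)F>>CC(=O)[N:9]1[N:4](C)[N:3](C)[C@@H:8](OC(F)(F)F)[C@@H:5]1C`. The methoxy member: `CC(=O)[N-:9]/[N+:4](C)=[N:3]/C.CO/[CH:8]=[CH:5]/C>>CO[C@@H:8]1[N:3](C)[N:4](C)[N:9](C(C)=O)[C@H:5]1C`. The pair shown is made of two reactions of a single class: from left to right as drawn, a 1,3-dipolar cycloaddition of an azimine to an alkene each time.

The single change between the two drawings is the group on C8: a trifluoromethoxy group in the trifluoromethoxy member, a methoxy group in the methoxy member. On the left-hand side of each reaction stand two separate molecules. One is the azimine, identical in both members, a chain of three nitrogens: N3 carries a methyl group and a double bond to N4, N4 carries a methyl group and the formal positive charge, and N9 carries an acetyl group and the formal negative charge. The other is the alkene, with the double bond C8-C5; C5 bears a methyl group, and C8 bears a hydrogen and the changed group. On the right-hand side stands one uncharged molecule, built on a saturated five-membered ring of N3, N4, N9, C5 and C8. Two bonds are new on that side, N3-C8 and N9-C5, and they join the ends of the nitrogen chain to the two alkene carbons. N3-N4 drops to a single bond, and C8-C5 drops to a single bond. The changed group is bonded through its oxygen to C8, an atom whose bonds change: on the left-hand side C8 is an alkene carbon, on the right-hand side the ring carbon that carries the new bond N3-C8.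

Lower means further towards the negative; at 1.0 kcal/mol or less apart, two reaction energies are too close to call; the reaction energies compared come from the single level B3LYP-D3(BJ)/def2-SVP, for the gas phase; the four numbers rest on the structures optimised at B3LYP-D3(BJ)/def2-SVP, on which the harmonic frequencies are computed at the same level; either member's reaction energy is a difference between the separate, relaxed molecules of the two sides: right-hand side less left-hand side; free energy is meant at 298.15 K, with each molecule as an ideal gas at 1 atm; a product that is one molecule has less free motion than the two reactants had, and only the free energy counts that loss of entropy. In electronic energy, -46.3 kcal/mol is computed as the reaction energy of the trifluoromethoxy member, -44.8 kcal/mol as that of the methoxy member: a difference of 1.5 kcal/mol, and the trifluoromethoxy member lies lower. Taken in free energy, the reaction energy is -26.5 kcal/mol in the trifluoromethoxy member's case and -25.8 kcal/mol in the methoxy member's; with a difference of 0.7 kcal/mol no lower member is named. On paper, the methoxy member's reaction forwards and the trifluoromethoxy member's backwards add up to an exchange, whose energy is the methoxy member's reaction energy less the trifluoromethoxy member's. As the kind of energy changes, the trifluoromethoxy member's reaction energy shifts by +19.8 kcal/mol, the methoxy member's by +19.0 kcal/mol; the difference was +1.5 kcal/mol and becomes +0.7 kcal/mol: a change of 0.8 kcal/mol. Within the class (289 counted pairs from 214 reactions), a pair's difference changes by a median of 0.6 kcal/mol, against 19.2 kcal/mol for a reaction energy alone, both as sizes; in eight pairs out of ten the change is 1.0 kcal/mol or less; 224 pairs can be ranked in electronic energy, and in free energy the ranking is unchanged in 208, reversed in none and lost, as too close, in 16; that count includes this pair. On a further pair from this class, the difference in electronic energy serves as the estimate in free energy, to within 1.0 kcal/mol eight times out of ten; the ranking is kept in 208 of 224 ranked pairs; single reaction energies are shifted at least twice as much, 19.2 kcal/mol against 0.6 kcal/mol in the median; the accuracy of the harmonic treatment is not what these counts test. Carried over unchanged, this pair's difference would be off by 0.8 kcal/mol, within the 1.0 kcal/mol allowed; the trifluoromethoxy member lies lower in electronic energy, while in free energy no lower member can be named.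

How often such an estimate holds was counted on some computed cases of the class; for further cases it may hold less often.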